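On seeing `C=CC[N:5]=[N+:6]=[N-:7].CO/[CH:2]=[CH:4]/C>>C=CC[N:5]1[N:6]=[N:7][C@H:2](OC)[C@H:4]1C` the forecaster thought of a nucleophilic alkene meeting an azide. The step drawn here, read from left to right, is a 1,3-dipolar cycloaddition of an azide to an alkene. Partner A is `C=CC[N:5]=[N+:6]=[N-:7]`, which bears N5, N6 and N7, and partner B is `C/[CH:4]=[CH:2]/OC`, which bears C2 and C4.

The drawing itself settles a few things. N5 carries the allyl group, N6 is the middle nitrogen and N7 is the terminal one. C2 carries the methoxy group and C4 carries the methyl group. Two bonds must form, N5-C4 and N7-C2, and they close a five-membered ring. The alkene's C4-C2 drops to a single bond, and so does N5-N6.

The forecaster reasoned that the raised frontier orbital of the alkene would suit the electrophilic N7. It reasoned that N5 was the more nucleophilic end of the dipole. It also argued, mistakenly, that the methoxy group on C2 would polarise the alkene so as to leave C4 the electron-poorer carbon (this π donor in fact makes C4 the electron-richer one). From this the forecaster expected N5-C4 to be the shorter of the two new bonds at the transition state. The forecaster thought that N7-C2 would still have to overcome the stabilising effect of the donor at C2.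

The height of the climb was reasoned from the costs. The forecaster argued that the azide would have to bend. It reasoned that the alkene would also give up some conjugation with the oxygen lone pair. It thought that the allyl and methyl groups would add cost and bring no real electronic acceleration. As for the look of the saddle point, the forecaster judged that both new bonds would still be long. It concluded that the transition state would be central since considerable rehybridization would already have taken place.

Now the optimised structure. In the calculation the transition state has N5-C4 at 2.14 Å at the transition state. The forecast of 2.18 Å for N5-C4 turned out 0.04 Å too long, which counts as a hit. The same structure has N7-C2 at 2.19 Å. The forecast of 2.32 Å for N7-C2 turned out 0.13 Å too long, which counts as a hit. Side by side, N7-C2 at the transition state, 2.19 Å, is longer than N5-C4, 2.14 Å. For scale, the finished ring has N5-C4 at 1.47 Å at the product end of the path and N7-C2 at 1.48 Å.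

Next comes the price of reaching that structure. The setting, unless another is named: electronic energy with zero-point energy, ωB97M-V/def2-TZVP//B3LYP-D3(BJ)/def2-SVP, the gas phase, with a barrier measured from the separated molecules. The electronic distortion energy of partner B at B3LYP-D3(BJ)/def2-SVP in the gas phase, 10.1 kcal/mol, is smaller than that of partner A, 23.3 kcal/mol. Against that bill the computed structure sets an electronic interaction energy of -18.7 kcal/mol between the two distorted partners at the transition state at B3LYP-D3(BJ)/def2-SVP in the gas phase. One figure for the climb is a barrier that comes to 14.8 kcal/mol above the separated molecules, in electronic energy at B3LYP-D3(BJ)/def2-SVP in the gas phase. The other figure for the climb is a barrier that comes to 22.9 kcal/mol above the separated molecules, in electronic energy with zero-point energy at ωB97M-V/def2-TZVP//B3LYP-D3(BJ)/def2-SVP in the gas phase. The blind forecast of 20.5 kcal/mol for the barrier in electronic energy with zero-point energy above the separated molecules at ωB97M-V/def2-TZVP//B3LYP-D3(BJ)/def2-SVP in the gas phase turned out 2.4 kcal/mol too low. The step as a whole comes to a reaction energy of -27.9 kcal/mol between the separate, relaxed molecules of the two sides, in electronic energy with zero-point energy at ωB97M-V/def2-TZVP//B3LYP-D3(BJ)/def2-SVP in the gas phase.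

How far have the bonds come at the saddle point? The charges are IAO charges and the bond orders are of Wiberg's kind, in the IAO basis, at B3LYP-D3(BJ)/def2-SVP. The two new bonds show a bond order of 0.32 for N5-C4 at the transition state and a bond order of 0.33 for N7-C2. In the old framework the calculation has a bond order of 1.42 for N5-N6, a bond order of 1.48 for C4-C2 and a bond order of 2.05 for N6-N7. Between the two molecules, partner A has taken up 0.11 e of charge at the transition state, and partner B has given up 0.11 e of charge at the transition state. Along the path N7-C2 and N5-C4 change together, and at the transition state, N7-C2 and N5-C4 are about equally far along. The path has a single stage. On average the two forming bonds stand at 34% of their change in bond order at the transition state. The blind forecast that the transition state would be central does not hold: the saddle point is early.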